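How high is the barrier for `C[C:2](C)=[S+:9][O-:1].c1cncc([C:7]#[CH:3])c1>>C[C:2]1(C)[S:9][O:1][C:7](c2cccnc2)=[CH:3]1`, and what does its transition state look like?

The forecaster thought that the linear triple bond would have to bend and that this would make the alkyne a reluctant reactant. Let us keep that thought in mind and read the drawing slowly. As drawn, from left to right, this step is a 1,3-dipolar cycloaddition of a sulfine (a thiocarbonyl oxide) to an alkyne. Partner A is `C[C:2](C)=[S+:9][O-:1]`, which bears O1, C2 and S9, and partner B is `[CH:3]#[C:7]c1cccnc1`, which bears C3 and C7. On the left, C2 carries two methyl groups, S9 bears the formal plus charge and O1 the formal minus charge. On the right, C3 carries one hydrogen and C7 carries the pyridyl ring. Two bonds must form, C2-C3 and O1-C7. C2-S9 drops to a single bond and C3-C7 drops to a double bond, so a five-membered ring closes through C2, S9, O1, C7 and C3.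

Now follow the forecast a little further, since it is worth seeing how someone reasons from the structures alone. The forecaster judged the sulfine to be only moderately reactive, and it thought that the two methyl groups on C2 would add to the difficulty. The forecaster reasoned that joining two molecules would add an entropic cost to the electronic barrier. For the lengths, it expected C2 to be the electrophilic end of the three-atom unit. The forecaster reasoned that the pyridyl ring would polarize the triple bond and make C3 the more nucleophilic carbon. It also thought that the same ring would stabilize positive character developing at C7. It therefore expected C2-C3 to be the more advanced of the two forming bonds. The forecaster expected only a moderate lead since the oxygen end would be small, and it pictured both bonds as still long. It pictured the ring as loosely formed and the alkyne as partly bent. The forecaster concluded that the transition state would be central.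

Now we can turn to the calculation. One convention covers all that comes: energies are given in free energy (low modes after Grimme, 1 atm) at ωB97M-V/def2-TZVP//B3LYP-D3(BJ)/def2-SVP in the gas phase, unless something else is named, and a barrier is counted from the separated molecules.

Begin with the separate molecules, whose frontier orbitals offer a gap of 4.9 eV from the HOMO of partner A to the LUMO of partner B at B3LYP-D3(BJ)/def2-SVP and a gap of 5.1 eV from the HOMO of partner B to the LUMO of partner A at B3LYP-D3(BJ)/def2-SVP. Next, what does it cost to bring the two molecules into shape for the transition state? The electronic distortion energy of partner A at B3LYP-D3(BJ)/def2-SVP in the gas phase, 16.5 kcal/mol, is larger than that of partner B, 10.5 kcal/mol. Against this distortion stands an electronic interaction energy of -14.8 kcal/mol between the two distorted partners at the transition state at B3LYP-D3(BJ)/def2-SVP in the gas phase. The 16.5 kcal/mol of electronic energy to distort partner A, the 10.5 kcal/mol of electronic energy to distort partner B and the electronic interaction energy of -14.8 kcal/mol between them add up to the barrier of 12.2 kcal/mol in electronic energy above the separated molecules at B3LYP-D3(BJ)/def2-SVP in the gas phase. What the step faces in the end is a 37.3 kcal/mol barrier in free energy (low modes after Grimme, 1 atm) above the separated molecules at ωB97M-V/def2-TZVP//B3LYP-D3(BJ)/def2-SVP in the gas phase. The blind forecast of 31.0 kcal/mol for the barrier in free energy (low modes after Grimme, 1 atm) above the separated molecules at ωB97M-V/def2-TZVP//B3LYP-D3(BJ)/def2-SVP in the gas phase was 6.3 kcal/mol too low. The other end of the step is described by a reaction energy of -30.7 kcal/mol in free energy (low modes after Grimme, 1 atm) between the separate, relaxed molecules of the two sides at ωB97M-V/def2-TZVP//B3LYP-D3(BJ)/def2-SVP in the gas phase.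

Now for the two new bonds, one at a time. The optimised structure has C2-C3 measuring 2.08 Å at the transition state. The forecast of 2.25 Å for C2-C3 was 0.17 Å too long. In the finished ring we meet C2-C3 measuring 1.51 Å at the product end of the path. On the oxygen side, the optimised structure has O1-C7 measuring 2.39 Å at the transition state. The forecast of 2.40 Å for O1-C7 was 0.01 Å too long, which counts as a hit. The ring closes with O1-C7 measuring 1.37 Å at the product end of the path.

That leaves your second question, the look of the whole structure. What kind of path is this? The path runs in one stage. For the bonds we need one more convention: the bond orders are of Wiberg's kind, in the IAO basis and the charges are IAO charges, at B3LYP-D3(BJ)/def2-SVP. The new bonds appear as C2-C3 with a bond order of 0.41 at the transition state and O1-C7 with a bond order of 0.22. The bonds of the partners stand at C2-S9 with a bond order of 1.25, C3-C7 with a bond order of 2.40 and S9-O1 with a bond order of 1.16. C2-C3 has made 41% of its change in bond order, and O1-C7 has made 21% of its change in bond order. The two forming bonds have made 31% of their change in bond order on average. The blind forecast that the transition state would be central does not hold: the transition state is early.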